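In `Clc1ccc([C:4]#[N+:7][S-:1])cc1.C[CH:9]=[CH2:8]>>C[C@@H:9]1[S:1][N:7]=[C:4](c2ccc(Cl)cc2)[CH2:8]1` two new bonds have to form, C4-C8 and S1-C9. Nothing comes apart in the drawn structures: C4-N7, drawn as a triple bond, drops to a double bond, and C8-C9, drawn as a double bond, drops to a single bond. One reactant, `Clc1ccc([C:4]#[N+:7][S-:1])cc1`, carries a chain of three atoms: S1 with a formal negative charge, N7 with a formal positive charge, and C4, which also bears the para-chlorophenyl ring. The other reactant, `C[CH:9]=[CH2:8]`, brings the double bond: C8 is its terminal methylene carbon and C9 carries the methyl group. The ends of the chain are S1 and C4, and the ends of the double bond are C9 and C8, so each end finds a partner and a ring closes. The drawn pairing joins C4 to C8 and S1 to C9. The drawn product `C[C@@H:9]1[S:1][N:7]=[C:4](c2ccc(Cl)cc2)[CH2:8]1` is a five-membered ring. Its ring runs from S1 to N7, on to C4, then through C8 and C9 back to S1. The methyl-bearing carbon therefore stands next to sulfur, and the methylene carbon stands next to the carbon that bears the aryl ring. S1 stays joined to N7 on both sides of the arrow. The formal charges on S1 and N7 are gone in the product, where every atom is neutral as drawn. C9 carries four different groups in the product, and the drawn structure shows one configuration at it. The methyl group and the para-chlorophenyl ring come through unchanged as drawn. All four bond changes belong to one step with one saddle point. How high is the barrier to this step?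

Each number in a solvent rests on single points at the gas-phase geometries, in electronic energy at B3LYP-D3(BJ)/def2-SVP, and is set against the gas phase; the barrier is counted from the complex of the two partners; up to 0.5 kcal/mol counts as about the same. For this step the calculation finds a barrier of 11.3 kcal/mol in the gas phase. Acetonitrile raises the barrier by 0.8 kcal/mol in the conductor-like model and raises it by 0.7 kcal/mol in SMD. Toluene raises the barrier by 0.4 kcal/mol in the conductor-like model and raises it by 0.6 kcal/mol in SMD: the first counts as about the same as in the gas phase. Between the two solvents in the conductor-like model the barrier differs by 0.4 kcal/mol, which counts as about the same. By charge is meant the IAO charge. The labelled atoms are, as drawn, S1, N7 and C4 of the chain and C8 and C9 of the double bond: C4-C8 and S1-C9 form, C4-N7 drops to a double bond and C8-C9 drops to a single bond. The labelled atoms bear about as much charge, whatever its sign, at the transition state as at the reactant end of the path. Of every 100 steps computed alike whose labelled atoms bear about as much charge, signs aside, at the transition state, acetonitrile in the conductor-like model lowers the barrier in 47, leaves it about the same in 35 and raises it in 18: this step is one of the 18 with the higher barrier; in SMD acetonitrile raises this step's barrier.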